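Two bonds have to be made in `O=C[C:1]([CH:2]=[CH2:7])=[CH2:8].c1ccc([CH:4]=[S:9])cc1>>O=C[C:1]1=[CH:2][CH2:7][S:9][C@H:4](c2ccccc2)[CH2:8]1`: C8-C4, from a methylene end of the diene to the thiocarbonyl carbon, and C7-S9, from the other methylene end to sulfur. As drawn, from left to right, this step is a hetero-Diels-Alder reaction of a diene with a thiocarbonyl compound. The diene `[CH2:7]=[CH:2][C:1](=[CH2:8])C=O` is a butadiene chain running C8, C1, C2, C7, with the formyl group on the inner carbon C1 and one hydrogen on the inner carbon C2. The thiocarbonyl compound `[S:9]=[CH:4]c1ccccc1` is thiobenzaldehyde: C4 is double-bonded to S9 and carries a phenyl group and one hydrogen. The product side holds one molecule, `O=C[C:1]1=[CH:2][CH2:7][S:9][C@H:4](c2ccccc2)[CH2:8]1`, with a six-membered ring of C1, C2, C7, S9, C4 and C8, in which sulfur is the one heteroatom. No pair of bonded atoms comes apart. As drawn, C4-S9 drops to a single bond, C8-C1 drops to a single bond, C2-C7 drops to a single bond, and C1-C2 rises to a double bond. In the product, C4 is a stereocentre bonded to S9, C8, the phenyl group and one hydrogen, and it is drawn as one configuration. The two levels differ in how the energy is computed, not in the structures: the geometries are those of B3LYP-D3(BJ)/def2-SVP; electronic energies in the gas phase are used throughout; each reaction energy is taken between the separate, relaxed molecules of the two sides. This step's reaction energy is -31.5 kcal/mol at B3LYP/def2-SVP and -39.7 kcal/mol at B3LYP-D3(BJ)/def2-SVP, a shift of -8.2 kcal/mol. For this class (160 counted steps), the median shift is -11.5 kcal/mol, with eight of ten between -14.2 kcal/mol and -7.9 kcal/mol; this step, not one of those counted, lies inside that span. As to a further step of the class, take 11.5 kcal/mol off the value at B3LYP/def2-SVP, and the result estimates that step's reaction energy at B3LYP-D3(BJ)/def2-SVP, usually to within 3.6 kcal/mol, that span's farthest reach from its median; such a margin covers the move from one level to the other and says nothing of the error left at the second. Applied to this step, the rule turns -31.5 kcal/mol into -43.0 kcal/mol (less 11.5 kcal/mol); at B3LYP-D3(BJ)/def2-SVP the calculation gives -39.7 kcal/mol, a gap of 3.3 kcal/mol, inside the margin; if the 11.5 kcal/mol is left out, the gap comes to 8.2 kcal/mol.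

How often such an estimate holds was counted on some computed cases of the class; for further cases it may hold less often.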